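Which groups sit on the reacting atoms of `O=[C:9]1[C@@H:8]2C[C@H](F)[C@@H:1]([CH:2]=[CH:7]2)[O:6]1>>O=[C:9]=[O:6].F[C@H]1C[CH:8]=[CH:7][CH:2]=[CH:1]1`? C9 is a lactone carbonyl carbon, bonded to the ring oxygen O6 and to C8. O6 also joins C1, a ring carbon that stands next to the carbon bearing the fluorine. C8 stands next to a methylene carbon. The double bond between C2 and C7 links C1 and C8.

What must change? C8-C9 breaks and C1-O6 breaks in the same step. O6-C9 rises to a double bond, C8-C7 rises to a double bond and C2-C1 rises to a double bond, while C7-C2 drops to a single bond. The step drawn here, read from left to right, is a retro-Diels-Alder loss of carbon dioxide from the bicyclic adduct of a 2-pyrone and an alkene.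

What should the climb cost, judged from the structures alone? The departing carbonyl unit should make the loss easier than in a plain bicyclic hydrocarbon, since the new carbon-oxygen double bond would be very strong. The forecaster reasoned that two bonds must stretch considerably before the diene conjugation is established. The forecaster thought that the fluorine would raise the barrier slightly by inductive withdrawal at C1, and that release of the bicyclic framework would pull it down.

And the balance of the two sides? The products should be a very stable linear molecule with two strong double bonds and a conjugated diene freed from the bridge. The ester of the reactant should be partly compromised by the ring, and the forecaster concluded that the extrusion would run clearly downhill.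

How high is the saddle point in the calculation? Energies are given in electronic energy at ωB97M-V/def2-TZVP//B3LYP-D3(BJ)/def2-SVP in the gas phase and a barrier is counted from the reactant at its lowest located minimum, unless something else is named. The calculation finds a 40.1 kcal/mol barrier in electronic energy above the reactant at its lowest located minimum at ωB97M-V/def2-TZVP//B3LYP-D3(BJ)/def2-SVP in the gas phase. The blind forecast of 33.0 kcal/mol for the barrier in electronic energy above the reactant at its lowest located minimum at ωB97M-V/def2-TZVP//B3LYP-D3(BJ)/def2-SVP in the gas phase was 7.1 kcal/mol too low.

What do other levels make of the same geometries? The barrier in electronic energy above the reactant at its lowest located minimum in the gas phase, always with the saddle point and the minima on both sides as optimised at B3LYP-D3(BJ)/def2-SVP, comes to 32.9 kcal/mol at B3LYP-D3(BJ)/def2-SVP, 30.7 kcal/mol at B3LYP-D3(BJ)/def2-TZVP, 40.5 kcal/mol at M06-2X/def2-TZVP, 37.7 kcal/mol at ωB97X-D/6-311+G(d,p) and 40.1 kcal/mol at ωB97M-V/def2-TZVP. Taking them in turn, set against B3LYP-D3(BJ)/def2-SVP, B3LYP-D3(BJ)/def2-TZVP//B3LYP-D3(BJ)/def2-SVP lowers the barrier, counted from the reactant at its lowest located minimum, by 2.2 kcal/mol; both barriers are in electronic energy in the gas phase. Next, set against B3LYP-D3(BJ)/def2-SVP, M06-2X/def2-TZVP//B3LYP-D3(BJ)/def2-SVP raises the barrier, counted from the reactant at its lowest located minimum, by 7.6 kcal/mol; both barriers are in electronic energy in the gas phase. Lastly, set against B3LYP-D3(BJ)/def2-SVP, ωB97X-D/6-311+G(d,p)//B3LYP-D3(BJ)/def2-SVP raises the barrier, counted from the reactant at its lowest located minimum, by 4.8 kcal/mol; both barriers are in electronic energy in the gas phase.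

Does a continuum solvent move the barrier? The calculation has two solvents here, with two models each. Starting with the first solvent, the barrier, counted from the reactant at its lowest located minimum, falls by 1.8 kcal/mol on the way from the gas phase into a conductor-like polarizable continuum model of acetonitrile, at B3LYP-D3(BJ)/def2-SVP, in electronic energy. With its second model, the barrier, counted from the reactant at its lowest located minimum, falls by 1.5 kcal/mol on the way from the gas phase into the SMD (solvation model based on density) continuum model of acetonitrile, at B3LYP-D3(BJ)/def2-SVP, in electronic energy. For the other solvent, the barrier, counted from the reactant at its lowest located minimum, moves by 0.9 kcal/mol on the way from the gas phase into a conductor-like polarizable continuum model of toluene, at B3LYP-D3(BJ)/def2-SVP, in electronic energy: the two values count as about the same. With that solvent's second model, the barrier, counted from the reactant at its lowest located minimum, moves by 0.7 kcal/mol on the way from the gas phase into the SMD (solvation model based on density) continuum model of toluene, at B3LYP-D3(BJ)/def2-SVP, in electronic energy: the two values count as about the same.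

Where does the step lead? The path ends with a -7.9 kcal/mol reaction energy in electronic energy between the minima at the two ends of the path at ωB97M-V/def2-TZVP//B3LYP-D3(BJ)/def2-SVP in the gas phase. The optimisation itself yields a -11.9 kcal/mol reaction energy in electronic energy between the minima at the two ends of the path at B3LYP-D3(BJ)/def2-SVP in the gas phase. The calculation also holds a -3.6 kcal/mol reaction energy in electronic energy between the separate, relaxed molecules of the two sides at ωB97M-V/def2-TZVP//B3LYP-D3(BJ)/def2-SVP in the gas phase. The blind forecast of -15.0 kcal/mol for the reaction energy in electronic energy between the separate, relaxed molecules of the two sides at ωB97M-V/def2-TZVP//B3LYP-D3(BJ)/def2-SVP in the gas phase was 11.4 kcal/mol too low.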